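`C/[N:1]=[C:6](\C)[O:3][c:8]1ccccc1>>C[N:1]([C:6](C)=[O:3])[c:8]1ccccc1`

`C/[N:1]=[C:6](\C)[O:3][c:8]1ccc(C(F)F)cc1>>C[N:1]([C:6](C)=[O:3])[c:8]1ccc(C(F)F)cc1`

The two reactions drawn here belong to one class: read from left to right, each is a Chapman rearrangement.

The single change between the two structures is one substituent on the six-membered aromatic ring: the hydrogen member has a hydrogen atom on the ring carbon para to C8, and the difluoromethyl member has a difluoromethyl group there. Two ring carbons lie between that position and C8 on either side of the ring, so the group stands on no reacting atom and on no neighbour of one. Each reactant is an aryl imidate. C6 carries a methyl group, is double-bonded to N1, which bears a methyl group of its own, and is singly bonded to O3; O3 links C6 to the ring at C8. The same bonds change in both reactions: C8-N1 forms and C8-O3 breaks, so the aryl ring passes from O3 to N1. O3-C6 rises to a double bond and C6-N1 drops to a single bond. Each product is a tertiary amide, in which N1 carries its methyl group, the aryl ring and the carbonyl carbon C6, with O3 as the carbonyl oxygen. The difluoromethyl group keeps its ring position in the product of the difluoromethyl member.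

The zero of both barriers is the reactant at its lowest located minimum; at 1.0 kcal/mol or less a gap counts as too close to call; the numbers compared are electronic energies in the gas phase; each structure is the one optimised at B3LYP-D3(BJ)/def2-SVP, whatever the level of its energy. The hydrogen member's barrier stands at 41.0 kcal/mol and the difluoromethyl member's at 38.9 kcal/mol at B3LYP/def2-SVP; the difluoromethyl member's is the lower by 2.1 kcal/mol. At B3LYP-D3(BJ)/def2-SVP one finds a barrier of 40.8 kcal/mol for the hydrogen member and of 38.7 kcal/mol for the difluoromethyl member; the difluoromethyl member's is the lower by 2.1 kcal/mol. Set against B3LYP/def2-SVP, B3LYP-D3(BJ)/def2-SVP moves the hydrogen member's barrier by -0.2 kcal/mol and the difluoromethyl member's by -0.2 kcal/mol: taken as the difluoromethyl member's barrier less the hydrogen member's, the gap is -2.1 kcal/mol before the change and after, no move to the tenth. Across 178 counted pairs of 132 reactions in this class, a single barrier moves by a median of 0.2 kcal/mol, the gap of a pair by a median of 0.2 kcal/mol, signs left aside; eight of ten gaps keep within 0.8 kcal/mol; among the 94 pairs with a called gap at B3LYP/def2-SVP the order is the same at B3LYP-D3(BJ)/def2-SVP for 86, the other way round for none and too close to call for 8; this pair is among those counted. Turning to a further pair of the class, the gap at B3LYP-D3(BJ)/def2-SVP is usually found within 0.8 kcal/mol of the gap at B3LYP/def2-SVP; a barrier by itself moves by 0.2 kcal/mol in the median, no further than a gap (0.2 kcal/mol); these numbers are on the change of level alone, not on how true either level is. Here the gap moves by 0.0 kcal/mol and so lies within the 0.8 kcal/mol that eight of ten keep; the pair's order holds: the difluoromethyl member has the lower barrier at B3LYP/def2-SVP and at B3LYP-D3(BJ)/def2-SVP.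

How often such an estimate holds was counted on some computed cases of the class; for further cases it may hold less often.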